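`C[C:4]1=[CH:3][CH:1]=[CH:7][CH2:5][S:9](=O)(=O)[CH2:2]1`

In the reactant the sulfonyl group sits at S9, flanked by two methylene carbons, C2 and C5; C2 is bonded to C4, which bears a methyl group, and C5 is bonded to C7, which bears a hydrogen. Drawn with labels, the reaction is `C[C:4]1=[CH:3][CH:1]=[CH:7][CH2:5][S:9](=O)(=O)[CH2:2]1>>C[C:4](/[CH:3]=[CH:1]\[CH:7]=[CH2:5])=[CH2:2].O=[S:9]=O`. The step drawn here, read from left to right, is a cheletropic loss of sulfur dioxide from a 2,7-dihydrothiepine 1,1-dioxide to a hexa-1,3,5-triene whose middle double bond is cis along the chain. The ring of the reactant has seven members, six carbons and S9, and its carbon chain runs C2, C4, C3, C1, C7, C5, with one double bond between C3 and C4 and another between C1 and C7. Two bonds break, C5-S9 and C2-S9, and the ring opens. C3-C4 and C7-C1 each drop to a single bond, and C4-C2, C1-C3 and C5-C7 each rise to a double bond. C2 and C5 are now methylene ends of the open chain, each bearing two hydrogens, and S9 now bears its two oxygens alone, as sulfur dioxide. Barriers from the reactant at its lowest located minimum, in electronic energy, in the gas phase, on geometries optimised at B3LYP-D3(BJ)/def2-SVP. The barrier of this step: 20.0 kcal/mol at B3LYP-D3(BJ)/def2-SVP; 25.6 kcal/mol at B3LYP-D3(BJ)/def2-TZVP; the move, +5.6 kcal/mol. Its class, 109 steps computed alike, has a median of +4.9 kcal/mol for that change, with eight of ten from +4.3 kcal/mol to +5.3 kcal/mol: this step lies over the upper end of that span. The barrier at B3LYP-D3(BJ)/def2-TZVP of a next step computed alike is estimated by its barrier at B3LYP-D3(BJ)/def2-SVP with the class's median added, give or take 0.6 kcal/mol: of the steps counted, eight of ten or more bear that out. If nothing is added, this step's barrier at B3LYP-D3(BJ)/def2-SVP is 5.6 kcal/mol off the one at B3LYP-D3(BJ)/def2-TZVP; adding the median gives 24.9 kcal/mol and leaves 0.7 kcal/mol: outside the allowance. This step belongs to the 109 steps counted. With the geometries unchanged, a better level, ωB97M-V/def2-TZVP, gives this step a barrier of 37.4 kcal/mol.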